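`C[C:2](=[O:7])[C:3](c1ccco1)=[C:4]=[O:10].C[CH:5]=[O:1]>>C[C:2]1=[C:3](c2ccco2)[C:4](=[O:10])[O:1][C@H:5](C)[O:7]1`

`CC(C)C[C:3]([C:2](C)=[O:7])=[C:4]=[O:10].C[CH:5]=[O:1]>>CC(C)C[C:3]1=[C:2](C)[O:7][C@@H:5](C)[O:1][C:4]1=[O:10]`

The two reactions drawn here belong to one class: read from left to right, each is a [4+2] cycloaddition of an alpha-oxoketene with a carbonyl compound to a 1,3-dioxin-4-one.

The one change between the two structures stands on C3: the 2-furyl member carries a 2-furyl group there, the isobutyl member an isobutyl group. The 2-furyl group is a five-membered ring with one oxygen, attached through the ring carbon next to that oxygen; the isobutyl group is attached through its methylene carbon. The remainder of the drawing is common to both. Each oxoketene has an acetyl group on C3, made up of the carbonyl carbon C2, its oxygen O7 and a methyl group, and C3 is doubly bonded to the ketene carbon C4, which bears O10. The partner in both is acetaldehyde, with carbonyl carbon C5 and oxygen O1. Two bonds form: O7-C5 and C4-O1. None is drawn as breaking. C5-O1 drops to a single bond, as do O7-C2 and C3-C4, and C2-C3 rises to a double bond. The varied group sits on an atom that takes part in neither new bond, next to C4, which gains the bond to O1. Each product contains a six-membered ring with two oxygens in it. Its atoms run C2, C3, C4, O1, C5, O7, with O10 as the carbonyl oxygen on C4 and a methyl group on each of C2 and C5.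

The geometries come from B3LYP-D3(BJ)/def2-SVP for both levels; two barriers that lie 1.0 kcal/mol or less apart count as too close to call; the zero of both barriers is the separated molecules; every barrier below is an electronic energy in the gas phase.

At M06-2X/def2-TZVP the barrier is 6.7 kcal/mol for the 2-furyl member and 8.9 kcal/mol for the isobutyl member: the two lie 2.2 kcal/mol apart, and the 2-furyl member has the lower barrier.

The 2-furyl member's barrier stands at 4.4 kcal/mol and the isobutyl member's at 7.1 kcal/mol at ωB97M-V/def2-TZVP, a gap of 2.7 kcal/mol with the 2-furyl member as the lower.

With the change of level the 2-furyl member's barrier moves by -2.3 kcal/mol and the isobutyl member's by -1.8 kcal/mol; the gap between the two, counted as the isobutyl member's barrier less the 2-furyl member's, changes from +2.2 kcal/mol to +2.7 kcal/mol, by 0.5 kcal/mol.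

Taking the counted pairs of the class together, 628 pairs of 377 reactions, the sizes of the moves have these medians: 1.3 kcal/mol for a barrier, 0.3 kcal/mol for a gap; for eight of ten gaps the move is 0.6 kcal/mol or less; 302 of the pairs have a gap that is called at M06-2X/def2-TZVP: at ωB97M-V/def2-TZVP the order is kept in 245 of these, turned round in none and too close to call in 57; this pair is one of those counted.

Should a further pair of this class come up, the gap at M06-2X/def2-TZVP stands for the gap at ωB97M-V/def2-TZVP, give or take 0.6 kcal/mol in eight cases of ten; against a gap's 0.3 kcal/mol, a barrier's own median move is 1.3 kcal/mol: twice as much or more; what is counted is how the change of level carries through a pair, not the error of either level.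

Here the gap moves by 0.5 kcal/mol and so lies within the 0.6 kcal/mol that eight of ten keep; the order of the two holds, with the 2-furyl member the lower at M06-2X/def2-TZVP as at ωB97M-V/def2-TZVP.

How often such an estimate holds was counted on some computed cases of the class; for further cases it may hold less often.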